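`C/[N:9]=[CH:1]\[N:7]=[C:4]=N`

Let us draw the ring in which everything happens: four atoms, C1, N9, N7 and C4. In the open chain `C/[N:9]=[CH:1]\[N:7]=[C:4]=N` the methyl group sits on N9, N9 is doubly bonded to C1, C1 carries a hydrogen and is singly bonded to N7, and N7 is doubly bonded to C4, which ends in a further imine nitrogen. So C1 and N7 are already neighbours, and each of them holds one of the outer atoms.

Now the product, `[H]/N=[C:4]1\[N:7]2[N:9](C)[CH:1]12`. C1-C4 forms, and N7-N9 forms. C1-N9 drops to a single bond, and N7-C4 drops to a single bond as well. The old link between C1 and N7 stays, so we end up with two three-membered rings sharing that edge, and the terminal imine remains outside on C4.

What do we want to know? Where along the way does the transition state lie? Do the two new bonds change side by side or one after the other? And how high is the top?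

Two conventions before we walk the path. For the bonding, charges are IAO charges and bond orders are Wiberg bond orders in the IAO basis. For the heights, energies are given in electronic energy at B3LYP-D3(BJ)/def2-SVP in the gas phase, unless something else is named, and a barrier is counted from the minimum at the reactant end of the path.

We start from the reactant end and keep our eyes on the two gaps across the four atoms, carbon to carbon and nitrogen to nitrogen. In the calculation, 23% into the stretch of the path in which the bonds change, the electronic energy at B3LYP-D3(BJ)/def2-SVP in the gas phase stands at 47.7 kcal/mol above the minimum at the reactant end of the path; C1-C4 is 1.83 Å long (bond order 0.24), N7-N9 is 2.33 Å long (0.15).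

Next we move on to the top of the profile and look at the same two gaps again, asking how each new contact stands there. At that place, 65% into that stretch the energy stands at 90.5 kcal/mol; C1-C4 is 1.49 Å long (bond order 0.86), N7-N9 is 2.09 Å long (0.47).

That point is the saddle point itself: the transition state comes at 65% of the stretch of the path in which the bonds change. Which of the two contacts has come further there? Here C1-C4 is further along than N7-N9 at the transition state.

Then the height. From the geometry's own level we get a barrier in electronic energy above the minimum at the reactant end of the path at B3LYP-D3(BJ)/def2-SVP in the gas phase that comes to 90.5 kcal/mol. The single-point energies on these geometries yield a barrier in electronic energy above the minimum at the reactant end of the path at ωB97M-V/def2-TZVP//B3LYP-D3(BJ)/def2-SVP in the gas phase that comes to 86.3 kcal/mol.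

One question is still open on the board, the sequence of the two closures over the whole way. The computed bond orders settle it: along the path C1-C4 changes before N7-N9.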